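Start with the drawing. The ethyl member is `F[C:2]([CH:8]=[CH2:4])=[CH2:6].CC/[CH:5]=[N:9]/C>>CC[C@@H:5]1[CH2:4][CH:8]=[C:2](F)[CH2:6][N:9]1C`, and the 1,3-dioxolan-2-yl member is `F[C:2]([CH:8]=[CH2:4])=[CH2:6].C/[N:9]=[CH:5]/C1OCCO1>>C[N:9]1[CH2:6][C:2](F)=[CH:8][CH2:4][C@@H:5]1C1OCCO1`. Both use the same diene, `[CH2:4]=[CH:8][C:2](=[CH2:6])F`, with fluorine on the inner carbon C2. The partners are the imines `CC/[CH:5]=[N:9]/C` and `C/[N:9]=[CH:5]/C1OCCO1`, and each has a methyl group on N9 and one hydrogen on C5. C4 joins C5 and C6 joins N9, so a six-membered ring closes through C5, C4, C8, C2, C6 and N9. In the same step C5-N9, C4-C8 and C2-C6 drop to single bonds and C8-C2 rises to a double bond. The one change sits directly on C5, an atom that gains a bond. In one member C5 carries a plain ethyl group. In the other it carries a five-membered ring, attached through a carbon that stands between two oxygens, and that ring stays whole in the drawn product.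

The forecaster reasoned that a neutral imine would be a sluggish partner. It argued that the barrier would hang mainly on how low the imine's empty orbital would lie. An ethyl group on C5 should push that orbital up. The two oxygens of the other group should pull electron density away from C5 and bring that orbital down. The size of the two groups should not decide the matter. The forecaster concluded that the 1,3-dioxolan-2-yl member would have the lower barrier, and it guessed a figure for the gap.

Unless the sentence names something else, read every energy as electronic energy at ωB97M-V/def2-TZVP on geometries from B3LYP-D3(BJ)/def2-SVP in the gas phase and every barrier as measured from the separated molecules. The members are compared by their endo transition states, and the exo ones are left out. On the direction: the blind forecast that the 1,3-dioxolan-2-yl member would have the lower barrier holds: the barrier in electronic energy above the separated molecules at ωB97M-V/def2-TZVP//B3LYP-D3(BJ)/def2-SVP in the gas phase for the ethyl member, 30.4 kcal/mol, is higher than that for the 1,3-dioxolan-2-yl member, 27.8 kcal/mol. The blind forecast of 2.0 kcal/mol for the gap by which the 1,3-dioxolan-2-yl member would lie below the other, both barriers taken in electronic energy above the separated molecules at ωB97M-V/def2-TZVP//B3LYP-D3(BJ)/def2-SVP in the gas phase, came out 0.6 kcal/mol too small, which counts as a hit. From one member to the other, the barrier in electronic energy above the separated molecules at ωB97M-V/def2-TZVP//B3LYP-D3(BJ)/def2-SVP in the gas phase of the ethyl member lies 2.6 kcal/mol above that of the 1,3-dioxolan-2-yl member.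

Now to the transition states, beginning with the new bond at the carbon that carries the changed group. For that bond, C4-C5 at the transition state of the 1,3-dioxolan-2-yl member, 2.12 Å, is shorter than that bond at the transition state of the ethyl member, 2.17 Å. At N9, the other end of the imine, C6-N9 at the transition state of the ethyl member, 2.08 Å, is shorter than that bond at the transition state of the 1,3-dioxolan-2-yl member, 2.14 Å. The bond orders are of Wiberg's kind, in the IAO basis, at B3LYP-D3(BJ)/def2-SVP. Within the ethyl member, at the transition state of the ethyl member, C6-N9 and C4-C5 are about equally far along. Across the pair, the two members are about the same in the mean share of their change in bond order that the two forming bonds have made and the synchronicity, all at the transition state.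

Next, the place where the step ends: the reaction energy in electronic energy between the separate, relaxed molecules of the two sides at ωB97M-V/def2-TZVP//B3LYP-D3(BJ)/def2-SVP in the gas phase for the ethyl member, -31.7 kcal/mol, is higher than that for the 1,3-dioxolan-2-yl member, -34.8 kcal/mol. Back to the barriers, the barrier in electronic energy above the separated molecules at B3LYP-D3(BJ)/def2-SVP in the gas phase for the 1,3-dioxolan-2-yl member, 19.6 kcal/mol, is lower than that for the ethyl member, 24.2 kcal/mol.

How does the barrier go with the C6-N9 distance at the transition state?

In this pair the lower barrier in electronic energy above the separated molecules at ωB97M-V/def2-TZVP//B3LYP-D3(BJ)/def2-SVP in the gas phase goes with the longer C6-N9 distance at the transition state.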